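`[H]/[N:3]=[C:2](N)\[C:9](O)=[C:11](\C)O>>C[C@:11]1(O)[C@@:2]2(N)[NH:3][C@:9]21O` is the first reaction, and I go through its named atoms one by one. N3 is an imine nitrogen. It carries one hydrogen and is double-bonded to C2. C2 is the carbon of an amidine: besides N3 it holds an amino group and a single bond to C9. C9 is an alkene carbon with a hydroxyl group. Its double-bond partner is C11. C11 carries another hydroxyl group and a methyl group. I see a chain of four named atoms, N3, C2, C9 and C11, with two double bonds and one single bond in the middle.

Now the changes. C11-C2 forms. That ties the carbon end of the chain to the amidine carbon. C9-N3 forms. That ties the nitrogen end to the alkene carbon next to the amidine. Two bonds form, and I find nothing that breaks. C2-N3 drops to a single bond. C9-C11 drops to a single bond. N3 keeps its hydrogen. The amino group, the methyl group and both hydroxyl groups stay on their carbons. I check against the product, `C[C@:11]1(O)[C@@:2]2(N)[NH:3][C@:9]21O`. It has two rings of three atoms, one of carbon alone and one with the nitrogen, and the two rings share one bond. The open chain is gone, and the drawing holds single bonds throughout. At the saddle point the reacting atoms form a ring of four atoms.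

I count the bonds to hydrogen in this reactant. One on the imine nitrogen, two on the amino group, two on the hydroxyl groups, three on the methyl group. Eight.

`C[C:10](C(N)C[CH:12](O)O)=[O:4]>>C[C:10]1([OH:4])C(N)C[C:12]1(O)O` is the second reaction. C10 is a ketone carbon. It carries a methyl group, and O4 is its carbonyl oxygen. C12 stands at the other end of the chain. It carries two hydroxyl groups and the hydrogen H12. Two unlabelled carbons link C10 to C12, one with an amino group and one a plain methylene.

The changes here. C12-H12 breaks. O4-H12 forms. The hydrogen goes from carbon to oxygen. C12-C10 forms. C10-O4 drops to a single bond. Two bonds form and one breaks. I check against the product, `C[C:10]1([OH:4])C(N)C[C:12]1(O)O`. It has one ring of four carbons. The ketone is gone. C10 now holds its methyl group, a hydroxyl group made of O4 and the former H12, and two ring bonds. C12 keeps its two hydroxyl groups and has a ring bond where H12 was. At the saddle point the reacting atoms form a ring of four atoms here too.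

Again I count the bonds to hydrogen in the reactant. Three on the methyl group, one on the carbon with the amino group, two on the amino group, two on the methylene, one on the carbon with the two hydroxyl groups, two on those hydroxyl groups. Eleven.

Where are the two alike? Each starts from an open chain and ends cyclic. Each molecule bears an amino group, a methyl group and hydroxyl groups. Each forms two bonds. Where do they part? The first reaction starts with two double bonds, carbon to nitrogen and carbon to carbon, and uses both. The second reaction starts with one double bond, carbon to oxygen. The first reaction ends with two fused small rings, the second reaction with a single ring of carbons. The two differ in a good deal besides. Read off the two lists of bonds, one or more of the bonds that form or break in the second reaction end at a hydrogen atom, in the first reaction none does; both start from one molecule and end as one.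

The level is ωB97M-V/def2-TZVP on geometries from B3LYP-D3(BJ)/def2-SVP in the gas phase throughout; each barrier is counted from the minimum at the reactant end of the path. Zero-point and thermal terms come from a frequency calculation at B3LYP-D3(BJ)/def2-SVP, at 298.15 K. From electronic energy to free energy, the first reaction's barrier in kcal/mol reads 90.8 (electronic energy), 88.5 (zero-point energy added), 88.2 (enthalpy), 88.9 (free energy, harmonic, 1 atm), 88.8 (free energy, low modes after Grimme, 1 M). For the second reaction, in kcal/mol: 89.1 in electronic energy, 84.9 with zero-point energy, 84.6 as an enthalpy, 86.2 as a free energy (harmonic, 1 atm), 85.6 as a free energy (low modes after Grimme, 1 M). Moving the standard state from 1 atm to 1 M leaves both free-energy barriers as they are: in each reaction one species goes in and one saddle point comes out. Apart from the standard state, the last step moves the first reaction's barrier by -0.1 and the second's by -0.6 kcal/mol: the low modes' treatment after Grimme.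

Setting the double ring closure beside the ring closure with a hydrogen shift, the calculation finds that the first reaction's barrier is the higher in both: by 1.7 kcal/mol in electronic energy and by 3.2 kcal/mol in free energy (low modes after Grimme, 1 M), a gap wider by 1.5 kcal/mol. For the amidine that closes two rings, -2.3 kcal/mol is the first reaction's zero-point step; the 2,894 reactions from one molecule with no hydrogen among the atoms whose bonds form or break, whose changing bonds close a ring of four, have a median of -1.9, with the first tenth at -3.3 and the last at -0.8 kcal/mol: it lies between the two tenths. The amino ketone belongs to another family: among the 345 reactions from one molecule, where a hydrogen goes from carbon to oxygen, the zero-point step has a median of -4.1 and its first and last tenth at -5.2 and -2.9 kcal/mol: the second reaction's, -4.2 kcal/mol, lies between these two tenths. Hydrogen stays put in one drawing and moves in the other, and as computed adding zero-point energy moves the second reaction's barrier by -4.2 and the first reaction's by -2.3 kcal/mol: the second reaction's step is the lower by 1.9 kcal/mol. Bonds to hydrogen can be counted off both drawings, and above 2,500 cm-1 the first reaction has eight modes in the reactant and eight at the saddle point, the second eleven and ten; in both the first count equals the number of bonds to hydrogen atoms. With H12 passing from C12 to O4 in the second reaction, the modes above 2,500 cm-1 move the first reaction's barrier by -1.3 and the second's by -4.4 kcal/mol: the second reaction's part is the lower by 3.1 kcal/mol; all other modes together move the first's by -1.0 and the second's by +0.2 kcal/mol. Seen from the moving hydrogen, the zero-point step is the lower where a hydrogen is among the atoms whose bonds form or break, as in 79 of 100 pairs of this kind. In the second reaction the bond to hydrogen that is being broken has lost its stiff stretch at the saddle point: that motion has become the way over the barrier; half a quantum of a stretch near 3,000 cm-1, some 4 kcal/mol, is no longer there to be paid.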